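Look at the bonds that have to be made and broken in `O=[N+]([O-])c1cccc([C:4](=[O:5])[N-:6][N+:1]#[C:2]c2ccccc2)c1>>O=[N+]([O-])c1cccc(-[c:4]2[o:5][c:2](-c3ccccc3)[n:1][n:6]2)c1`: C2-O5 forms, while N6-C4, C2-N1 and C4-O5 each change order and none of them breaks. Let us take the structures slowly, as you would at the board.

What does the left side give you? C4 is a carbonyl carbon, double-bonded to O5 and singly bonded to N6 and to a benzene ring that carries a nitro group meta to it. N6 bears a formal negative charge and is joined to N1, which bears a formal positive charge. N1 is triple-bonded to C2, and C2 carries an unsubstituted phenyl group. So you have an open chain of five atoms, O5, C4, N6, N1, C2, and its two ends are O5 and C2. Join the ends and a five-membered ring closes.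

What do the other bonds do in the same step? C4-O5 drops to a single bond. N6-C4 rises to a double bond. The triple bond C2-N1 drops to a double bond. Now walk round the ring on the right-hand side, starting from O5: you pass C2, N1, N6 and C4, and you are back at O5. That ring is an oxadiazole, with the phenyl group on C2 and the nitro-bearing benzene ring on C4. The formal charges on N6 and N1 are gone, and only the nitro group keeps its own pair. Does any hydrogen move? None does, and both sides hold the same atoms, so the two structures are isomers. The nitro group and both benzene rings come through with their bonds as drawn.

So how high is the saddle point between these two structures?

Each number in a solvent rests on single points at the gas-phase geometries, in electronic energy at B3LYP-D3(BJ)/def2-SVP, and is set against the gas phase; the barrier is counted from the minimum at the reactant end of the path; up to 0.5 kcal/mol counts as about the same. The calculation gives a barrier of 7.1 kcal/mol in the gas phase. The conductor-like model raises the barrier by 1.4 kcal/mol in acetonitrile and raises it by 0.8 kcal/mol in toluene. SMD raises the barrier by 1.6 kcal/mol in acetonitrile and raises it by 1.5 kcal/mol in toluene. The two continuum models part most for toluene: SMD gives a barrier 0.7 kcal/mol higher than the conductor-like model. Charges are IAO charges. The labelled atoms are C4 and O5 of the carbonyl group as drawn, the two nitrogens N6 and N1, and C2 with its phenyl group, and at them C2-O5 forms, C4-O5 drops to a single bond, N6-C4 rises to a double bond and C2-N1 drops to a double bond. The labelled atoms bear about as much charge, whatever its sign, at the transition state as at the reactant end of the path. In every 100 steps computed alike whose labelled atoms bear about as much charge, signs aside, at the transition state, acetonitrile in the conductor-like model lowers the barrier in 46, raises it in 18 and leaves it about the same in 36: this step belongs to the 18 with the higher barrier; in SMD acetonitrile raises this step's barrier.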